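The groups around the reacting atoms can be read off the drawing: `CO[C@H]1[C@H]([C@]2(C)[C@@H](CC=C(C)C)O2)[C@@](O)([CH:6]=[O:4])CC[C@H]1O.CC1N([C:8]N(C)C=1C)C.CO>>[n+]1([c:8](n(C)c(c1C)C)[C@H:6]([O-:4])[C@@]1([C@@H]([C@@]2([C@@H](CC=C(C)C)O2)C)[C@H](OC)[C@@H](CC1)O)O)C.CO`.

C6 is the aldehyde carbon of the substrate. It carries one hydrogen and O4, and its neighbour is a ring carbon bearing a hydroxyl group. The six-membered ring of the substrate also holds a methoxy group, a second hydroxyl group and, on the carbon beside the hydroxyl-bearing one, an epoxide. C8 is the carbene carbon of the tetramethylimidazolylidene, and it stands between two nitrogens, each with a methyl group. That molecule is a five-membered ring, and its other two carbons carry methyl groups as well.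

What happens here is an addition of an N-heterocyclic carbene to an aldehyde, with methanol beside the oxygen.

Which bonds have to change? Between the two sides, C6-C8 forms and C6-O4 becomes single. In the product O4 is drawn with a negative charge, and the ring of C8 with a positive charge on nitrogen. The methanol appears on both sides with its bonds unchanged.

How far apart are C6 and C8 at the transition state? The calculation places C6-C8 at 2.06 Å at the transition state, beside C6-C8 measuring 1.54 Å at the product end.

How much has each of the two bonds changed in that structure? Here the bond orders are of Wiberg's kind, by GFN2-xTB. The computed geometry has a bond order of 0.41 for C6-C8 at the saddle point and a bond order of 1.56 for C6-O4.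

What is the barrier, and where does the step come out?

A neural network potential named OrbMol v2 yielded energies and geometries. The potential stands in for ωB97M-V with def2-TZVPD. Every electronic energy carries a correction from a small network trained on related steps at the potential's target DFT level. For the energies, gas-phase free energy (298 K and 1 atm, low modes after Grimme) is meant, measured from the starting minimum; at the reactant end the molecules form one complex. The calculation returns an activation barrier of 6.4 kcal/mol. Beside that barrier stands a -4.5 kcal/mol reaction energy, from start to end of the path, the products lying together as one complex. One arrangement and conformer of the partners was followed, and a lower one may exist. A hydrogen bond that is not drawn joins a hydroxyl hydrogen of the methanol to O4 at all three points. The thermal terms were taken from the uncorrected potential.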